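Start with the bonds of this step, `C[N+:7](=[CH2:5])[N-:9]C(=O)C(F)(F)F.Brc1ccc([C:3]#[CH:8])cc1>>C[N:7]1[CH2:5][C:3](c2ccc(Br)cc2)=[CH:8][N:9]1C(=O)C(F)(F)F`: C5-C3 and N9-C8 have to form. At the same stroke C5-N7 drops to a single bond, while C3-C8, drawn triple on the left, is drawn double on the right. Now look at the atoms. N7 carries the formal positive charge, a methyl group and the methylene end C5. N9 carries the formal negative charge and the trifluoroacetyl group. In the alkyne, C3 bears the bromophenyl ring and C8 bears a hydrogen. The product holds a five-membered ring.

The step drawn here, read from left to right, is a 1,3-dipolar cycloaddition of an azomethine imine to an alkyne.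

So how high is the barrier? And what do you mean by that word: which kind of energy, and counted from which starting point? One saddle point will give you several correct answers, so let us take them in turn.

What follows is electronic energy at ωB97M-V/def2-TZVP on geometries from B3LYP-D3(BJ)/def2-SVP in the gas phase, with each barrier counted from the separated molecules, wherever nothing else is named. On that footing, the calculation gives an 11.6 kcal/mol barrier at ωB97M-V/def2-TZVP//B3LYP-D3(BJ)/def2-SVP in the gas phase, in electronic energy, above the separated molecules.

Now walk through the kinds of energy. Bring in the vibrations at their lowest level, and you have a 12.4 kcal/mol barrier at ωB97M-V/def2-TZVP//B3LYP-D3(BJ)/def2-SVP in the gas phase, in electronic energy with zero-point energy, above the separated molecules. Go on to enthalpy, and you reach a 12.2 kcal/mol barrier at ωB97M-V/def2-TZVP//B3LYP-D3(BJ)/def2-SVP in the gas phase, in enthalpy, above the separated molecules. What happens with free energy? You arrive at a 24.4 kcal/mol barrier at ωB97M-V/def2-TZVP//B3LYP-D3(BJ)/def2-SVP in the gas phase, in free energy (harmonic, 1 atm), above the separated molecules.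

The soft vibrations can be handled another way. The treatment of low modes after Grimme gives each vibration an entropy between that of a harmonic oscillator and that of a free rotor, the closer to the rotor the softer the vibration, while zero-point energy and enthalpy stay harmonic. With that treatment you get a 26.1 kcal/mol barrier at ωB97M-V/def2-TZVP//B3LYP-D3(BJ)/def2-SVP in the gas phase, in free energy (low modes after Grimme, 1 atm), above the separated molecules.

What about the standard state? Change it, and the harmonic treatment gives a 22.5 kcal/mol barrier at ωB97M-V/def2-TZVP//B3LYP-D3(BJ)/def2-SVP in the gas phase, in free energy (harmonic, 1 M), above the separated molecules. The treatment after Grimme then gives a 24.2 kcal/mol barrier at ωB97M-V/def2-TZVP//B3LYP-D3(BJ)/def2-SVP in the gas phase, in free energy (low modes after Grimme, 1 M), above the separated molecules.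

Next, where does the count begin? You have a second option here. Take it, and you find an 18.9 kcal/mol barrier at ωB97M-V/def2-TZVP//B3LYP-D3(BJ)/def2-SVP in the gas phase, in electronic energy, above the complex of the two partners. In free energy, the same start gives a 20.7 kcal/mol barrier at ωB97M-V/def2-TZVP//B3LYP-D3(BJ)/def2-SVP in the gas phase, in free energy (harmonic, 1 M), above the complex of the two partners.

How far apart do the two starting points lie? Take the geometry method for this one. Counted from the complex of the two partners the barrier in electronic energy at B3LYP-D3(BJ)/def2-SVP in the gas phase is 9.6 kcal/mol higher than counted from the separated molecules. Keep basis-set superposition in mind: with a double-zeta basis, partners that sit close use each other's basis functions, so the complex and the saddle point both come out a few kcal/mol too low relative to the separated molecules.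

Where does the step lead? The path ends with a -51.2 kcal/mol reaction energy at ωB97M-V/def2-TZVP//B3LYP-D3(BJ)/def2-SVP in the gas phase, in electronic energy, between the minima at the two ends of the path. The geometry method gives a -52.1 kcal/mol reaction energy at B3LYP-D3(BJ)/def2-SVP in the gas phase, in electronic energy, between the minima at the two ends of the path.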